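`[CH:8]#[N+:6][O-:5].O=C1C=CC(=O)[CH:4]=[C:3]1Cl`

Start with what sits on the ring. Both quinones carry two carbonyl groups and one substituent on C3: a chlorine in the chloro member, `O=C1C=CC(=O)[C:3](Cl)=[CH:4]1`, and a sulfur bearing a methyl group in the methylthio member, `CS[C:3]1=[CH:4]C(=O)C=CC1=O`. The neighbouring ring carbon C4 carries only a hydrogen in both. C3 and C4 are the two ends of the ring double bond that reacts, and each is bonded to a carbonyl carbon. The varied group stands directly on an atom that gains a bond.

The partner is the same in both: the nitrile oxide `[CH:8]#[N+:6][O-:5]`, a chain of C8, N6 and O5 with a hydrogen on C8. Drawn for the chloro member, the reaction is `[CH:8]#[N+:6][O-:5].O=C1C=CC(=O)[CH:4]=[C:3]1Cl>>O=C1C=CC(=O)[C@@H:4]2[O:5][N:6]=[CH:8][C@:3]12Cl`. The methylthio member is drawn the same way, with the sulfur group on C3. Two bonds form, C8-C3 and O5-C4, while C3-C4 drops to a single bond and C8-N6 drops from a triple to a double bond. A five-membered ring of C3, C4, O5, N6 and C8 ends up fused to the six-membered quinone ring. C3 keeps its group and ends with four neighbours, none of them hydrogen.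

The forecaster reasoned that the nitrile oxide would supply the electrons and that the quinone would receive them. The forecaster thought that chlorine would keep C3 open to attack and would interfere little with the approach of C8. It reasoned that the methylthio group would push electron density into the double bond and weaken the key orbital interaction. The sulfur lone pairs and the added size should also bring repulsion against the incoming C8. The forecaster concluded that the chloro member would have the lower barrier, and it guessed a definite gap.

What follows is electronic energy at ωB97M-V/def2-TZVP on geometries from B3LYP-D3(BJ)/def2-SVP in the gas phase, with each barrier counted from the separated molecules, wherever nothing else is named. The blind forecast that the chloro member would have the lower barrier holds: the barrier in electronic energy above the separated molecules at ωB97M-V/def2-TZVP//B3LYP-D3(BJ)/def2-SVP in the gas phase for the chloro member, 14.5 kcal/mol, is lower than that for the methylthio member, 16.8 kcal/mol. On the size of the gap, the blind forecast of 2.5 kcal/mol for the gap by which the chloro member would lie below the other, both barriers taken in electronic energy above the separated molecules at ωB97M-V/def2-TZVP//B3LYP-D3(BJ)/def2-SVP in the gas phase, came out 0.2 kcal/mol too large, which counts as a hit. With the group on C3 swapped, the barrier in electronic energy above the separated molecules at ωB97M-V/def2-TZVP//B3LYP-D3(BJ)/def2-SVP in the gas phase of the methylthio member lies 2.3 kcal/mol above that of the chloro member.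

Next come the two transition states, each with C3, C4, O5, N6 and C8 in a ring of five atoms. The varied group stands on C3, and the new bond at that carbon is C8-C3. Then comes O5-C4, at the neighbouring carbon. The bond orders are of Wiberg's kind, in the IAO basis, at B3LYP-D3(BJ)/def2-SVP. For these two bonds, the two members are about the same in the C8-C3 distance, the O5-C4 distance, the share of its change in bond order that C8-C3 has made and the share of its change in bond order that O5-C4 has made, all at the transition state. As for the position along the path, the transition state is early in both members.

Now the fused products. For these, the reaction energy in electronic energy between the separate, relaxed molecules of the two sides at ωB97M-V/def2-TZVP//B3LYP-D3(BJ)/def2-SVP in the gas phase for the chloro member, -36.6 kcal/mol, is lower than that for the methylthio member, -34.1 kcal/mol. The reader can set beside all this a second pair of barriers: the barrier in electronic energy above the separated molecules at B3LYP-D3(BJ)/def2-SVP in the gas phase for the methylthio member, 12.8 kcal/mol, is higher than that for the chloro member, 10.3 kcal/mol.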